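Notes to self, groups first, with the reaction as drawn: `COC(=O)[N:7]=[N+:1]=[N-:6].CS(=O)(=O)[C:9](C)=[CH2:2]>>COC(=O)[N:7]1[N:1]=[N:6][CH2:2][C@:9]1(C)S(C)(=O)=O`. The step drawn here, read from left to right, is a 1,3-dipolar cycloaddition of an azide to an alkene. In the azide, N7 carries a methoxycarbonyl group, attached through its carbonyl carbon, and a double bond joins N7 to the central nitrogen N1. N1 bears a formal plus charge and the terminal nitrogen N6 a formal minus charge. The two alkene carbons carry different groups: C9 has a methyl group and a methylsulfonyl group, bound through sulfur, while C2 is a methylene end. N7-C9 forms, joining the nitrogen that bears the methoxycarbonyl group to the carbon that bears the methylsulfonyl group. N6-C2 forms at the other end of the alkene, joining the terminal nitrogen to the methylene carbon. N7-N1 drops to a single bond, and C9-C2 drops to a single bond. The product is a five-membered ring of three nitrogens and two carbons, and it carries no formal charge. C9 now has four different substituents, namely N7, C2, the methyl group and the sulfur, and the product is drawn as one configuration at that carbon. No structure was relaxed in a solvent model: each such model acts on the gas-phase geometries as they are; all barriers rest on electronic energies from B3LYP-D3(BJ)/def2-SVP; each barrier stands above the separated molecules. From a conductor-like polarizable continuum model of acetonitrile to the SMD (solvation model based on density) continuum model of acetonitrile this step's barrier goes from 15.5 kcal/mol to 13.2 kcal/mol: the change of model shifts the barrier by -2.3 kcal/mol. Among the steps counted for the class, 647 in all, a median shift of -1.4 kcal/mol is found, and a span of -1.7 kcal/mol to -1.0 kcal/mol for eight of ten; this step is one of the counted; it lies below that span. As for a further step of this class, take 1.4 kcal/mol off the value in the conductor-like model of acetonitrile, and the result estimates that step's barrier in the SMD model of acetonitrile; the margin that goes with the estimate is 0.4 kcal/mol (so far does the span reach from its median); the margin tells how well the one model's barrier can stand in for the other's, nothing on either model's accuracy. Worked through for this step, 15.5 kcal/mol less 1.4 kcal/mol equals 14.1 kcal/mol; in the SMD model of acetonitrile the calculation finds 13.2 kcal/mol; the gap, 0.9 kcal/mol, lies outside the margin; the barrier in the conductor-like model of acetonitrile, left as it is, lies 2.3 kcal/mol from the value computed in the SMD model of acetonitrile. On the same geometries the more reliable ωB97M-V/def2-TZVP puts this step's gas-phase barrier 9.0 kcal/mol higher than B3LYP-D3(BJ)/def2-SVP does.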